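`c1cc(-c2ccoc2)[n:3][c:7]([N:9]=[N+:2]=[N-:5])c1>>c1cc(-c2ccoc2)[n:3]2[n:5][n:2][n:9][c:7]2c1`

`CN(C)C(=O)c1ccc[c:7]([N:9]=[N+:2]=[N-:5])[n:3]1>>CN(C)C(=O)c1ccc[c:7]2[n:9][n:2][n:5][n:3]12`

Each of the two reactions drawn here, read from left to right, is an azide-tetrazole ring closure.

The 3-furyl member and the dimethylcarbamoyl member share one frame: a six-membered pyridine ring whose ring nitrogen is N3, with an azide group on the neighbouring ring carbon C7. The azide is a chain of three nitrogens, with N9 bonded to C7, N2 in the centre and N5 at the end; the formal charges are plus on N2 and minus on N5. In both reactions the chain end bonds to the ring nitrogen: N3-N5 forms, and no drawn bond breaks. C7-N9 gains double-bond character. The one group that differs stands on the other ring carbon bonded to N3, next to an atom that gains a bond. In the 3-furyl member it is the 3-furyl group, a five-membered ring of four carbons and one oxygen, attached through one of its carbons. In the dimethylcarbamoyl member it is the dimethylcarbamoyl group, attached through its carbonyl carbon, which also bears a nitrogen with two methyl groups. Each product is a fused bicycle: the new five-membered ring of N3, N5, N2, N9 and C7 holds four nitrogens and one carbon, and it shares N3 and C7 with the six-membered ring.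

No structure is optimised anew for the other kind of energy: geometries and harmonic frequencies are those of B3LYP-D3(BJ)/def2-SVP; either member's barrier starts from the reactant at its lowest located minimum; which barrier is the lower is said only for gaps over 1.0 kcal/mol; the level and the medium stay the same throughout: B3LYP-D3(BJ)/def2-SVP, in the gas phase; 298.15 K and 1 atm, ideal gas, are the conditions of the free energies. The barriers in electronic energy are 19.6 kcal/mol for the 3-furyl member and 21.1 kcal/mol for the dimethylcarbamoyl member; between the two lies a gap of 1.5 kcal/mol, the 3-furyl member being the lower. For the 3-furyl member the barrier in free energy is 20.1 kcal/mol, for the dimethylcarbamoyl member it is 21.7 kcal/mol: the 3-furyl member has the lower one, by 1.6 kcal/mol. The barriers move by +0.5 kcal/mol for the 3-furyl member and by +0.6 kcal/mol for the dimethylcarbamoyl member between electronic energy and free energy; the dimethylcarbamoyl member's barrier less the 3-furyl member's makes a gap of +1.5 kcal/mol before the change and of +1.6 kcal/mol after, a move of 0.1 kcal/mol. With 424 pairs of 368 reactions of this class counted, a barrier's move has a median size of 0.3 kcal/mol, a gap's move one of 0.1 kcal/mol, and eight of ten gaps move by no more than 0.3 kcal/mol; where the gap is called in electronic energy, in 82 pairs, the order holds in free energy in 79, turns in none and is too close to call in 3; this pair is one of those counted. If a further pair of this class is in question, carry the gap over from electronic energy to free energy unchanged and allow 0.3 kcal/mol, which covers eight cases of ten; a barrier by itself moves by 0.3 kcal/mol in the median, at least twice as far as a gap (0.1 kcal/mol); none of these numbers says how accurate the harmonic treatment is. Here the gap moves by 0.1 kcal/mol and so lies within the 0.3 kcal/mol that eight of ten keep; the order of the two holds, with the 3-furyl member the lower in electronic energy as in free energy.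

How often such an estimate holds was counted on some computed cases of the class; for further cases it may hold less often.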